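Study notes on one step: `[H]/N=[C:5](/[N:7]=[N:2]/C)[C:4](C)(C)[CH3:6]>>C[C:4](C)=[CH2:6].C[NH:2][N:7]=[C:5]=N`.

On seeing these structures the forecaster pictured a fragmentation through a ring of six atoms: H6, C6, C4, C5, N7 and N2.

The drawing itself gives the connections. H6 is bonded to C6, and C6 is one of the methyl carbons on the quaternary C4. C4 is joined to C5, and C5 carries the imine nitrogen and N7. N7 is doubly bonded to N2, which bears a methyl group. Across the step N2-H6 forms, C6-H6 breaks and C4-C5 breaks. C4-C6 rises to a double bond, C5-N7 rises to a double bond and N7-N2 drops to a single bond. The two fragments are `C=C(C)C` and `CNN=C=N`.

The forecaster reasoned that C4 should become an alkene carbon with ease, given its two spectator methyl groups. It reasoned that the lone pair on N2 should make that nitrogen a competent acceptor of the hydrogen. The nitrogen formed that way should gain from conjugation into the new cumulated system, and the imine nitrogen on C5 should support that system further. The forecaster argued that two stable fragments leaving one molecule should help as well. The forecaster concluded that the barrier should lie below those of purely hydrocarbon steps of this kind.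

The forecaster thought that C4-C5 should be stretched at the saddle point and still uncleaved. It expected the hydrogen to be about midway in transit between C6 and N2. The forecaster reasoned that bond breaking and bond forming should balance in the cyclic arrangement, and that neither fragment should be complete there. That balance should put the transition state in the middle of the path.

Now the calculation. What follows is electronic energy at B3LYP-D3(BJ)/def2-SVP in the gas phase wherever nothing else is named, with each barrier counted from the minimum at the reactant end of the path. On the shape of the profile, the path has a single stage. The saddle point carries a single imaginary frequency of 1251i cm-1.

For the height of the climb, one figure is a barrier in electronic energy above the minimum at the reactant end of the path at ωB97M-V/def2-TZVP//B3LYP-D3(BJ)/def2-SVP in the gas phase that comes to 60.3 kcal/mol. Beside it stands a barrier in electronic energy above the minimum at the reactant end of the path at M06-2X/def2-TZVP//B3LYP-D3(BJ)/def2-SVP in the gas phase that comes to 57.7 kcal/mol. The method used for the geometries gives a barrier in electronic energy above the minimum at the reactant end of the path at B3LYP-D3(BJ)/def2-SVP in the gas phase that comes to 48.3 kcal/mol. The blind forecast of 33.0 kcal/mol for the barrier in electronic energy above the minimum at the reactant end of the path at B3LYP-D3(BJ)/def2-SVP in the gas phase lies 15.3 kcal/mol under the calculated value. The energy balance of the step is a 17.6 kcal/mol reaction energy in electronic energy between the minima at the two ends of the path at B3LYP-D3(BJ)/def2-SVP in the gas phase.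

Now the geometry, with the new bond to hydrogen. The path closes on an N2-H6 distance of 1.02 Å at the product end of the path. The optimised structure has an N2-H6 distance of 1.22 Å at the transition state, and the forecast of 1.35 Å for N2-H6 is 0.13 Å longer than the calculated value. On the other side of the hydrogen, the calculation runs from a C6-H6 distance of 1.10 Å at the reactant end of the path to a C6-H6 distance of 1.40 Å at the transition state. The carbon skeleton starts from a C4-C5 distance of 1.53 Å at the reactant end of the path and reaches a C4-C5 distance of 2.06 Å at the transition state. The forecast of 2.12 Å for C4-C5 is 0.06 Å longer than the calculated value and counts as a hit.

Next the imaginary mode, bond by bond. C6-H6 makes up 57% of the stretching of the three forming and breaking bonds in the imaginary mode. N2-H6 makes up 42% of the stretching of the three forming and breaking bonds in the imaginary mode, and C4-C5 makes up 1% of the stretching of the three forming and breaking bonds in the imaginary mode.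

One definition for what comes now: by bond order is meant the Wiberg bond order in the IAO basis, by charge the IAO charge. Around the hydrogen in transit the structure shows N2-H6 with a bond order of 0.52 at the transition state and C6-H6 with a bond order of 0.39. The carbon skeleton has C4-C5 with a bond order of 0.44 and C4-C6 with a bond order of 1.31. Toward the nitrogens come C5-N7 with a bond order of 1.46 and N7-N2 with a bond order of 1.36.

Charges next. The migrating hydrogen goes from a charge of 0.13 e on H6 at the reactant end of the path to a charge of 0.20 e on H6 at the transition state. The accepting nitrogen goes from a charge of -0.10 e on N2 at the reactant end of the path to a charge of -0.15 e on N2 at the transition state.

Last comes the progress of each bond. N2-H6 has made 60% of its change in bond order. C6-H6 has made 62% of its change in bond order. C4-C5 has made 54% of its change in bond order. At the transition state, C6-H6 and N2-H6 are about equally far along. The three forming and breaking bonds have made 59% of their change in bond order on average at the transition state. The step has a synchronicity of 0.96 at the transition state. The blind forecast that the transition state would be central holds: the transition state is central.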